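A: How high is the barrier in these two molecules, each with two aromatic rings joined by a single bond?

B: Start with the drawings, and leave the energies for later. Here is case A, `[CH:10]1(CC1)[c:8]1[c:1](-[c:9]2[cH:3]cnc3[c:2]2[cH:5]ccc3)[cH:7]nc(N)n1`, and here is case B, `n1c2ccc[cH:13][c:17]2[c:11](-[c:12]2[cH:15]n[n:23][n:21]2[C@H:18]2[CH2:14][C@@H](O[C@@H]2CO)n2c([nH]c(=O)c(c2)C)=O)[cH:20]c1`. Both carry a quinoline, a six-membered ring with one nitrogen fused to a benzene ring, and both attach it through the ring carbon para to that nitrogen, C9 in case A and C11 in case B. The partner ring is where they part. In case A it is a six-membered ring with two nitrogens and an amino group between them, with a cyclopropane ring on C8. In case B it is a five-membered ring with three nitrogens in a row, and N21 links it to a five-membered ring holding one oxygen, which in turn bears a methyl-substituted pyrimidinedione.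

A: What kind of motion do we have here?

B: In each the step is a turn about the bond between two aromatic rings, through the flat form.

A: Where do the geometries come from?

B: Both energies and geometries come from a neural network potential, OrbMol v2.

A: What flanks the axis in case A?

B: Around C9-C1 of case A, C8 bears a branched alkyl carbon, C7 bears a hydrogen, C2 belongs to a fused ring and C3 bears a hydrogen. At the transition state C2 of case A faces C7 and C3 faces C8. The twist of one ring against the other of case A moves from about 65° through 5° at the transition state to about 75°. The torsion C2-C9-C1-C8 of case A is 173° at the saddle point.

A: Which hydrogens meet on each edge?

B: Where C2 of case A passes C7, H5···H7 closes to 1.76 Å at the saddle point. Where C3 of case A passes C8, the nearest approach is H3···H10 at 2.01 Å.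

A: Does the geometry around the axis give way?

B: C9-C1 of case A is 1.48 Å at the start, 1.49 Å in the transition structure and 1.49 Å at the end. The angle C9-C1-C8 of case A goes from 124° at the start to 125° in the transition structure and to 123° at the end.

A: And the flanks in case B?

B: Next to the axis of case B, N21 bears a branched alkyl carbon, C15 bears a hydrogen, C17 belongs to a fused ring and C20 bears a hydrogen. Going through the plane brings N21 of case B past C20 and C15 past C17. The twist about C12-C11 of case B reads 3° in the transition structure, against about 60° at the start and about 70° at the end. At the transition state the dihedral angle N21-C12-C11-C17 of case B comes to -176°.

A: Which hydrogens meet there?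

B: On the edge where N21 of case B faces C20, the closest contact at the transition state is H18···H20 at 1.73 Å. On the edge where C15 of case B faces C17, the closest contact at the saddle point is H15···H13 at 1.70 Å.

A: Does the axis itself change?

B: At the start C12-C11 of case B is 1.47 Å, at the saddle point 1.49 Å, at the end 1.47 Å.

A: Does any other bond take part?

B: C18-N21 of case B turns as well on the way. The dihedral angle C14-C18-N21-N23 of case B measures -100° at the transition state.

A: Back to my question, then: how high?

B: Counting starts at the starting form, with gas-phase electronic energy. The profiles give a climb of 19.5 kcal/mol to the saddle point for case A and a barrier of 12.0 kcal/mol for case B. One starting conformer of each molecule was followed.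

A: Do the two ends of each path differ in energy?

B: End minus start of case A comes to 0.9 kcal/mol, and the two count as level. The end minus the start of case B is 0.3 kcal/mol, too little to call one the lower.

A: How do the two barriers compare?

B: Case A has the higher barrier, 7.5 kcal/mol above that of case B.

A: Can that gap be pinned on the axis alone?

B: These are different molecules, so a gap in barrier need not come from the axis alone.

A: Is this the only route over the top?

B: One saddle point was found in each molecule, and more may exist.

A: What level of theory stands behind these energies?

B: The potential mimics ωB97M-V/def2-TZVPD.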